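On the left of `O=[S@@:2](c1ccccc1Cl)[O:3][CH2:6][C:5](Cl)=[CH2:4]>>O=[S:2](c1ccccc1Cl)([CH2:4][C:5](Cl)=[CH2:6])=[O:3]`, the sulfur S2 carries three groups: a doubly bonded oxygen, a benzene ring with a chlorine ortho to the sulfur, and the singly bonded oxygen O3. O3 is joined to the methylene carbon C6. C6 is joined to C5, which bears a chlorine atom and a double bond to the terminal methylene carbon C4. The chlorine on C5 thus sits on the central carbon of the three-carbon chain, next to both carbon ends.

The step drawn here, read from left to right, is a [2,3] rearrangement of an allyl sulfinate to an allyl sulfone.

What has to change? C4-S2 forms and C6-O3 breaks. In the drawing, C4-C5 drops to a single bond, C5-C6 rises to a double bond and O3-S2 rises to a double bond. The sulfur thus ends up holding two doubly bonded oxygens, the benzene ring and C4.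

Do these changes pass through an intermediate, or through one saddle point? The path runs in one stage. At the transition state, the reacting atoms form a ring of five atoms.

How long are the two bonds at that point? The optimised structure has 2.51 Å for C4-S2 and 2.07 Å for C6-O3 at the transition state. For scale, the carbon-oxygen bond starts from a C6-O3 distance of 1.42 Å at the reactant end of the path, and the new carbon-sulfur bond ends with a C4-S2 distance of 1.84 Å at the product end of the path.

Which of the two has come further? Here, bond orders are Wiberg bond orders in the IAO basis and charges are IAO charges, at B3LYP-D3(BJ)/def2-SVP. C4-S2 has covered 32% of the way to its product bond order at the transition state, and C6-O3 has covered 63% of the way to its product bond order. Along the path C6-O3 changes before C4-S2. The saddle point is central.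

What happens to the charge on the oxygen that is leaving carbon? The calculation has O3 with a charge of -0.56 e at the reactant end of the path and O3 with a charge of -0.74 e at the transition state.

How high is this saddle point? For the energies, unless something else is named, an energy here is an electronic energy at ωB97M-V/def2-TZVP on geometries from B3LYP-D3(BJ)/def2-SVP in the gas phase and a barrier is counted from the reactant at its lowest located minimum. The climb comes out as a barrier of 40.3 kcal/mol in electronic energy above the reactant at its lowest located minimum at ωB97M-V/def2-TZVP//B3LYP-D3(BJ)/def2-SVP in the gas phase.

What does a surrounding polar medium do to that climb? The barrier, counted from the reactant at its lowest located minimum, falls by 3.7 kcal/mol on the way from the gas phase into a conductor-like polarizable continuum model of acetonitrile, at B3LYP-D3(BJ)/def2-SVP, in electronic energy.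

Where does the step end? The sulfone lies at a reaction energy of -7.0 kcal/mol in electronic energy between the reactant and the product, each at its lowest located minimum at ωB97M-V/def2-TZVP//B3LYP-D3(BJ)/def2-SVP in the gas phase.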